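Start with nothing but the drawing: `Cl[C:4]1=[CH:2][CH:8]=[CH:1][CH2:3][CH2:7]1.N#C/[CH:9]=[CH:13]/C#N>>Cl[c:4]1[cH:2][cH:8][cH:1][cH:3][cH:7]1.N#C[CH2:9][CH2:13]C#N`. The step drawn here, read from left to right, is a transfer of two hydrogens from a dihydroarene to an alkene, drawn as one step.

Trust only what the labels show. In the six-membered ring on the left, chlorine sits on C4, C4 is double-bonded to C2, and a second double bond joins C8 and C1. C7 is a direct neighbour of C4, a saturated carbon that carries H7. C3 is the neighbour of C7 on the other side, also saturated, and it carries H3. The chlorine-bearing carbon is therefore one bond from C7 and two bonds from C3. In the partner, C9 and C13 are joined by a double bond, and each carries one cyano group and one hydrogen.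

Now the bookkeeping, taken from the two sides of the arrow. H3 moves from C3 to C9, and H7 moves from C7 to C13. Two bonds form, H3-C9 and H7-C13; two break, H3-C3 and C7-H7. C9-C13 drops to a single bond, and C3-C7 gains double-bond character. On the right, the ring is a benzene ring with chlorine still on C4. The carbon-chlorine bond stands on both sides, and neither cyano group changes in the drawing.

Any number needs its terms stated. Unless something else is named, an energy here is an electronic energy at B3LYP-D3(BJ)/def2-SVP in the gas phase, and a barrier is counted from the complex of the two partners. The bond orders are of Wiberg's kind, in the IAO basis and the charges are IAO charges.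

How far does H3 stand from C9, and H7 from C13, near the start of the stretch? At 4% of the stretch of the path in which the bonds change the electronic energy at B3LYP-D3(BJ)/def2-SVP in the gas phase is 14.0 kcal/mol above the complex of the two partners, with H3-C9 at 1.93 Å (bond order 0.05), H7-C13 at 1.98 Å (0.05), H3-C3 at 1.11 Å (0.87), C7-H7 at 1.11 Å (0.88).

Where on the path does the transition state lie? The transition state comes at 50% of the stretch of the path in which the bonds change.

How high does the energy stand there? The calculation puts that saddle point at a 28.2 kcal/mol barrier in electronic energy above the complex of the two partners at B3LYP-D3(BJ)/def2-SVP in the gas phase. Beside it stands a 36.6 kcal/mol barrier in electronic energy above the complex of the two partners at ωB97M-V/def2-TZVP//B3LYP-D3(BJ)/def2-SVP in the gas phase.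

And H3-C9, H7-C13, H3-C3 and C7-H7: how far have they come at that saddle point? The four forming and breaking bonds have made 40% of their change in bond order at the transition state, on average: by that measure (under 40% early, over 60% late) it is central; where it lies on the way, in per cent of the stretch, is another measure.

Now look at C3 and C7 again: how far have H3 and H7 moved from them at the next point worth checking? At 74% of the stretch of the path in which the bonds change the electronic energy at B3LYP-D3(BJ)/def2-SVP in the gas phase is 0.4 kcal/mol above the complex of the two partners, with H3-C9 at 1.11 Å (bond order 0.80), H7-C13 at 1.12 Å (0.79), H3-C3 at 1.68 Å (0.11), C7-H7 at 1.68 Å (0.12). The point at 74% of that stretch is not the path's end: its energy stands 38.0 kcal/mol above the minimum at the product end of the path. The calculation gives a -37.6 kcal/mol reaction energy in electronic energy between the minima at the two ends of the path at B3LYP-D3(BJ)/def2-SVP in the gas phase.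

Do the new bonds at C9 and C13 change as a pair, or one after the other? Along the path H3-C9 and H7-C13 change together.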